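How far apart do two kinds of calculation put the barrier of a step like this one, and what do I allow for on the next step of its kind?

Look first at what sits on the reacting atoms in the reaction as drawn, `C[C:8](=[O:3])[O:4][C@:1](C)(C=O)[CH3:5]>>C[C:8]([OH:3])=[O:4].C[C:1](C=O)=[CH2:5]`. As drawn, from left to right, this step is an ester pyrolysis (syn elimination of an acid from a carboxylic or carbonic ester).

The reactant is an acetate ester. Its carbonyl carbon C8 carries a methyl group, the doubly bonded oxygen O3 and the singly bonded oxygen O4. O4 links C8 to C1, and C1 has no hydrogen: besides O4, it bears a formyl group and two methyl groups. One of these two methyl groups is C5, and H5 is one of its three hydrogens. So the hydrogen that leaves stands on a carbon next to C1, and the atom that receives it, O3, stands at the far end of the ester group.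

Now the bonds. The C5-H5 bond breaks, and H5 passes to O3, where the new H5-O3 bond forms. The C1-O4 bond breaks, and this parts the reactant into two molecules. C5-C1 rises to a double bond. O4-C8 rises to a double bond, and C8-O3 drops to a single bond. At the saddle point the reacting atoms form a ring of six atoms: H5, O3, C8, O4, C1 and C5.

What is new in the products: acetic acid has its hydroxyl group at O3 and its carbonyl oxygen at O4, and methacrolein has a methylene end at C5, while C1 still bears the formyl group and the remaining methyl group.

Geometries from B3LYP-D3(BJ)/def2-SVP; on them electronic energies in the gas phase, barriers from the reactant at its lowest located minimum. This step's barrier is 43.2 kcal/mol at B3LYP-D3(BJ)/def2-SVP and 49.3 kcal/mol at ωB97M-V/def2-TZVP: it moves by +6.1 kcal/mol. That move has a median of +4.6 kcal/mol in its class (151 steps computed alike) and runs from +3.5 kcal/mol to +6.4 kcal/mol in eight of ten: this step lies inside that span. Add the class's median to a barrier at B3LYP-D3(BJ)/def2-SVP: in eight of ten or more of these steps the sum lay within 1.8 kcal/mol of the barrier at ωB97M-V/def2-TZVP; on a next step of the class allow for as much. For this step too the sum came within the allowance: 47.8 kcal/mol, 1.5 kcal/mol from its barrier at ωB97M-V/def2-TZVP; taken as it is, the barrier at B3LYP-D3(BJ)/def2-SVP misses that at ωB97M-V/def2-TZVP by 6.1 kcal/mol; this step is itself among the 151 steps counted.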